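Bonds to make and break in `COc1cccc([C:2]#[CH:5])c1.C[S:3][OH:7]>>COc1cccc([C:2](=[CH2:5])[S@@:3](C)=[O:7])c1`: C5-H7 and C2-S3 form, O7-H7 breaks. H7 starts on O7 and ends on C5, the terminal carbon of the alkyne. S3, which carries the methyl group, ends up bonded to C2, the carbon that carries the methoxy-substituted benzene ring. O7 stays on S3, drawn singly bonded on the left and doubly bonded on the right. C5-C2 is drawn as a triple bond on the left and as a double bond on the right.

As drawn, from left to right, this step is a syn addition of a sulfenic acid to an alkyne over five centres, giving the vinyl sulfoxide.

The saddle point and the minima on both sides were optimised at B3LYP-D3(BJ)/def2-SVP, and every other level in these notes is a single point on those structures. What I want from this step: how high does the saddle point lie above the separated molecules, how much does that number differ from level to level, and what becomes of the reaction energy across the same levels? The level is B3LYP-D3(BJ)/def2-SVP in the gas phase and the energies are given in electronic energy, unless something else is named; a barrier is counted from the separated molecules. The reference for these notes is a barrier above the separated molecules, in electronic energy at B3LYP-D3(BJ)/def2-SVP in the gas phase that comes to 5.9 kcal/mol.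

Now the others, one at a time, with the two that share a functional at the front. The first of that pair brings a barrier above the separated molecules, in electronic energy at B3LYP/6-31G(d)//B3LYP-D3(BJ)/def2-SVP in the gas phase that comes to 13.4 kcal/mol. Its partner on the other basis set brings a barrier above the separated molecules, in electronic energy at B3LYP/def2-SVP//B3LYP-D3(BJ)/def2-SVP in the gas phase that comes to 13.3 kcal/mol. A different functional comes next, with a barrier above the separated molecules, in electronic energy at M06-2X/6-31G(d)//B3LYP-D3(BJ)/def2-SVP in the gas phase that comes to 12.1 kcal/mol. The fourth single point has a barrier above the separated molecules, in electronic energy at PBE0-D3(BJ)/def2-TZVP//B3LYP-D3(BJ)/def2-SVP in the gas phase that comes to 4.3 kcal/mol. The fifth closes the set with a barrier above the separated molecules, in electronic energy at ωB97X-D/6-311+G(d,p)//B3LYP-D3(BJ)/def2-SVP in the gas phase that comes to 14.7 kcal/mol.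

Now the reaction energies, in the same order, with the geometry's own level at the head. At the head stands a -27.3 kcal/mol reaction energy between the separate, relaxed molecules of the two sides, in electronic energy at B3LYP-D3(BJ)/def2-SVP in the gas phase. The first single point has a -23.9 kcal/mol reaction energy between the separate, relaxed molecules of the two sides, in electronic energy at B3LYP/6-31G(d)//B3LYP-D3(BJ)/def2-SVP in the gas phase. Its partner has a -19.1 kcal/mol reaction energy between the separate, relaxed molecules of the two sides, in electronic energy at B3LYP/def2-SVP//B3LYP-D3(BJ)/def2-SVP in the gas phase. The third entry is a -26.8 kcal/mol reaction energy between the separate, relaxed molecules of the two sides, in electronic energy at M06-2X/6-31G(d)//B3LYP-D3(BJ)/def2-SVP in the gas phase. The fourth is a -38.2 kcal/mol reaction energy between the separate, relaxed molecules of the two sides, in electronic energy at PBE0-D3(BJ)/def2-TZVP//B3LYP-D3(BJ)/def2-SVP in the gas phase. The fifth is a -24.7 kcal/mol reaction energy between the separate, relaxed molecules of the two sides, in electronic energy at ωB97X-D/6-311+G(d,p)//B3LYP-D3(BJ)/def2-SVP in the gas phase.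

Last come the shifts of the barrier against the geometry's own level, one at a time, in the order used above. For the first single point, set against B3LYP-D3(BJ)/def2-SVP, B3LYP/6-31G(d)//B3LYP-D3(BJ)/def2-SVP raises the barrier, counted from the separated molecules, by 7.5 kcal/mol, both in electronic energy in the gas phase. For its partner, set against B3LYP-D3(BJ)/def2-SVP, B3LYP/def2-SVP//B3LYP-D3(BJ)/def2-SVP raises the barrier, counted from the separated molecules, by 7.4 kcal/mol, both in electronic energy in the gas phase. For the third, set against B3LYP-D3(BJ)/def2-SVP, M06-2X/6-31G(d)//B3LYP-D3(BJ)/def2-SVP raises the barrier, counted from the separated molecules, by 6.2 kcal/mol, both in electronic energy in the gas phase. For the fourth, set against B3LYP-D3(BJ)/def2-SVP, PBE0-D3(BJ)/def2-TZVP//B3LYP-D3(BJ)/def2-SVP lowers the barrier, counted from the separated molecules, by 1.6 kcal/mol, both in electronic energy in the gas phase. For the fifth, set against B3LYP-D3(BJ)/def2-SVP, ωB97X-D/6-311+G(d,p)//B3LYP-D3(BJ)/def2-SVP raises the barrier, counted from the separated molecules, by 8.8 kcal/mol, both in electronic energy in the gas phase. Outside that comparison, ωB97M-V/def2-TZVP, which benchmarks usually find more accurate, gives this step a barrier of 12.0 kcal/mol and a reaction energy of -31.9 kcal/mol on the same geometries.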